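`C[S@:3](=O)c1ccc(OC(F)(F)F)cc1.C[C:2](=[O:4])[O:5][OH:1]`

Which bonds have to be made and broken among the named atoms S3, O1, O4, O5 and H1 can be read from the drawn reaction: `C[S@:3](=O)c1ccc(OC(F)(F)F)cc1.C[C:2](=[O:4])[O:5][OH:1]>>C[S@:3](=O)(c1ccc(OC(F)(F)F)cc1)=[O:1].C[C:2]([OH:4])=[O:5]`. The step drawn here, read from left to right, is an oxidation of a sulfoxide to a sulfone by a peracid. The barrier is computed for the neutral sulfoxide and the neutral peracid in the gas phase, so it gives no rate, and this step alone does not show how a sulfoxide compares with its sulfide. The sulfoxide `C[S@:3](=O)c1ccc(OC(F)(F)F)cc1` has its reacting atom at S3, a three-coordinate sulfur that carries a methyl group, one doubly bonded oxygen and a benzene ring. That ring bears a trifluoromethoxy group on the carbon para to the sulfur. The peracid `C[C:2](=[O:4])[O:5][OH:1]` is peracetic acid. Its carbonyl carbon C2 carries a methyl group, is doubly bonded to O4 and is singly bonded to O5. O5 is joined to O1 by the peroxide link, and O1 ends the chain with H1. Two atoms of the peracid take new partners in this step, O1 and H1, and each of them gives up the bond that joins it to the other. At the sulfur, S3-O1 forms, while O1-O5 and O1-H1 break. H1 acquires a new partner at the carbonyl oxygen, where H1-O4 forms. At the carbon, C2-O4 drops to a single bond and O5-C2 rises to a double bond. The sulfone `C[S:3](=O)(=[O:1])c1ccc(OC(F)(F)F)cc1` has S3 bearing two doubly bonded oxygens, of which O1 is the new one, and the acetic acid `C[C:2](=[O:5])[OH:4]` has its hydroxyl group at O4 and its carbonyl group at O5. The two barriers told here count from the separated molecules; in this class two molecules meet at the saddle point; all at B3LYP-D3(BJ)/def2-SVP, geometries and harmonic frequencies too, as ideal gases at 298.15 K and 1 atm each. A Gibbs free energy of activation adds to the electronic barrier the changes in zero-point energy, thermal enthalpy and, times minus the temperature, entropy. This step has an electronic barrier of 5.3 kcal/mol; in free energy it stands at 16.2 kcal/mol: a correction of +10.9 kcal/mol. Taken alone the entropy term amounts to +10.9 kcal/mol; joining two freely moving molecules into one unit at the saddle point trades translation and rotation for vibration. Counted over 53 of the class's steps, the correction has a median of +11.0 kcal/mol; the middle four fifths reach from +10.4 kcal/mol to +11.7 kcal/mol; the step told here lies inside that range. With 11.0 kcal/mol added, the electronic barrier met the barrier in free energy within 0.7 kcal/mol in at least four of five counted steps; the same serves for a further step of the class. Tried on this step: 5.3 kcal/mol and 11.0 kcal/mol add up to 16.3 kcal/mol; the calculation gives 16.2 kcal/mol: 0.1 kcal/mol off, inside the margin.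

How often such an estimate holds was counted on some computed cases of the class; for further cases it may hold less often.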